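`N#C[C:9]#[N+:5][O-:7].C[C:8](c1ccc(OC(F)(F)F)cc1)=[S:6]`

The ring of atoms in which the bonds change has five members at the saddle point, C9, N5, O7, C8 and S6, in the reaction `N#C[C:9]#[N+:5][O-:7].C[C:8](c1ccc(OC(F)(F)F)cc1)=[S:6]>>C[C@:8]1(c2ccc(OC(F)(F)F)cc2)[O:7][N:5]=[C:9](C#N)[S:6]1`. As drawn, from left to right, this step is a 1,3-dipolar cycloaddition of a nitrile oxide to a thiocarbonyl group. In `N#C[C:9]#[N+:5][O-:7]`, C9 carries the cyano group and a triple bond to N5; N5 has a positive formal charge and is bonded to O7, which has a negative formal charge. In `C[C:8](=[S:6])c1ccc(OC(F)(F)F)cc1`, C8 carries a methyl group, a benzene ring with a trifluoromethoxy group, and a double bond to S6. Two bonds form, C9-S6 and O7-C8. S6-C8 drops to a single bond, and C9-N5 is a double bond in the product `C[C@:8]1(c2ccc(OC(F)(F)F)cc2)[O:7][N:5]=[C:9](C#N)[S:6]1`, a five-membered ring in which C8 is bonded to both O7 and S6.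

The saddle point and the minima on both sides were optimised at B3LYP-D3(BJ)/def2-SVP in the gas phase; the other levels are single points on those structures. How high is the barrier of this step, and how far does the number differ from level to level?

Unless something else is named, barriers are counted from the complex of the two partners and given in electronic energy, in the gas phase, at B3LYP-D3(BJ)/def2-SVP. The dispersion term comes first: at B3LYP-D3(BJ)/def2-SVP, in electronic energy, the D3(BJ) dispersion term moves the barrier, counted from the complex of the two partners, by 0.2 kcal/mol: the two values count as about the same. Next comes a change of functional on the same basis set: set against B3LYP-D3(BJ)/def2-SVP, PBE0-D3(BJ)/def2-SVP//B3LYP-D3(BJ)/def2-SVP moves the barrier, counted from the complex of the two partners, by 0.3 kcal/mol: the two values count as about the same; both barriers are in electronic energy in the gas phase. The last single point also has a new basis set: set against B3LYP-D3(BJ)/def2-SVP, PBE0-D3(BJ)/def2-TZVP//B3LYP-D3(BJ)/def2-SVP moves the barrier, counted from the complex of the two partners, by 0.8 kcal/mol: the two values count as about the same; both barriers are in electronic energy in the gas phase.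

Now the barriers themselves, in the same order. For the level of the optimisation, the calculation has a barrier of 10.5 kcal/mol at B3LYP-D3(BJ)/def2-SVP in the gas phase, in electronic energy, above the complex of the two partners. The next single point brings a barrier of 10.3 kcal/mol at B3LYP/def2-SVP//B3LYP-D3(BJ)/def2-SVP in the gas phase, in electronic energy, above the complex of the two partners. Then stands a barrier of 10.2 kcal/mol at PBE0-D3(BJ)/def2-SVP//B3LYP-D3(BJ)/def2-SVP in the gas phase, in electronic energy, above the complex of the two partners. The last entry is a barrier of 9.7 kcal/mol at PBE0-D3(BJ)/def2-TZVP//B3LYP-D3(BJ)/def2-SVP in the gas phase, in electronic energy, above the complex of the two partners.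

What energy separates the complex from the ring of the product? For the level of the optimisation, the computed value is a reaction energy of -25.2 kcal/mol at B3LYP-D3(BJ)/def2-SVP in the gas phase, in electronic energy, between the minima at the two ends of the path. The next single point brings a reaction energy of -25.6 kcal/mol at B3LYP/def2-SVP//B3LYP-D3(BJ)/def2-SVP in the gas phase, in electronic energy, between the minima at the two ends of the path. Then stands a reaction energy of -31.7 kcal/mol at PBE0-D3(BJ)/def2-SVP//B3LYP-D3(BJ)/def2-SVP in the gas phase, in electronic energy, between the minima at the two ends of the path. The last entry is a reaction energy of -33.5 kcal/mol at PBE0-D3(BJ)/def2-TZVP//B3LYP-D3(BJ)/def2-SVP in the gas phase, in electronic energy, between the minima at the two ends of the path.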